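The forecaster saw the drawn structures, the list of changing bonds, the level and the medium; it saw no energy, no length and no bond order. The whole step reads `C[CH-:7]/[NH+:2]=[N:3]/N.[H]/N=[CH:4]\N>>[H]/N=[C:4](\N)[N:3](N)[NH:2][CH2:7]C`. In the naming used throughout, partner A is `C[CH-:7]/[NH+:2]=[N:3]/N`, which bears N2, N3 and C7, and partner B is `[H]/N=[CH:4]\N`, which bears C4 and H4. As drawn, C7 carries a formal negative charge and a methyl group, N2 carries the formal positive charge and a hydrogen, and N3 bears an amino group. On the other molecule, C4 is doubly bonded to an imine nitrogen, singly bonded to an amino group, and holds H4. The product `[H]/N=[C:4](\N)[N:3](N)[NH:2][CH2:7]C` has no formal charges. To reach it, N3-C4 forms, C7-H4 forms, and C4-H4 breaks. The reacting atoms C7, N2, N3, C4 and H4 make up a ring of five atoms at the transition state.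

The forecaster reasoned that both C7 and N3 could act as nucleophilic ends of the same three-atom unit. It thought that C4 would be only a weak electrophile between its two nitrogen neighbours. The forecaster pictured N3 approaching C4 while H4 would slide across toward C7. It reasoned that the new bond to C4 would push electron density onto the amidine framework, so that the bond to H4 would loosen and the formal charges would be discharged. The forecaster judged that the charged three-atom unit should make the pair reactive, but that breaking a carbon-hydrogen bond amid so much reorganisation of bonding would be costly. It argued that the amino groups on N3 and on C4 would weaken the electrophilic character of C4 (a mistake for the group on N3, which sits on the other molecule) and would bring no help, and its guess for the barrier was set accordingly. For the geometry, the forecaster assumed that a hydrogen passing between two carbons would do so through a fairly symmetric arrangement. It expected the breaking bond to be stretched and the forming bond to H4 to be somewhat the longer of the two. From that balance the forecaster concluded that the transition state would lie in the middle of the path.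

The calculation begins with the course of the path: the path runs in one stage. The hydrogen in flight is the natural place to look at the saddle point. The optimised structure has C7-H4 measuring 1.39 Å at the transition state, against C7-H4 measuring 1.12 Å at the product end of the path. On this contact, the blind forecast of 1.50 Å for C7-H4 at the transition state came out 0.11 Å too long, which counts as a hit. The bond that H4 leaves starts with C4-H4 measuring 1.10 Å at the reactant end of the path, and the saddle point shows C4-H4 measuring 1.37 Å at the transition state. The forecast of 1.32 Å for C4-H4 came out 0.05 Å too short, which counts as a hit. The remaining contact of the ring is the one between the two heavy atoms, found with N3-C4 measuring 2.07 Å and N3-C4 measuring 1.40 Å at the product end of the path.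

Lengths alone do not say how far each bond has come, and bond orders serve for that; by bond order is meant the Wiberg bond order in the IAO basis, by charge the IAO charge, at B3LYP-D3(BJ)/def2-SVP. For the hydrogen's new bond, C7-H4 stands at 50% of its change in bond order at the transition state. For its old bond, C4-H4 stands at 49% of its change in bond order. For the nitrogen-carbon contact, N3-C4 stands at 36% of its change in bond order. Over all of them, the three forming and breaking bonds have made 45% of their change in bond order on average. As to where on the path this saddle point lies, the blind forecast that the transition state would be central holds: this is a central transition state.

The height of the saddle point remains. For the energies, what follows is electronic energy at M06-2X/def2-TZVP on geometries from B3LYP-D3(BJ)/def2-SVP in the gas phase wherever nothing else is named, with each barrier counted from the separated molecules. The cost can be split between the two molecules: the 28.4 kcal/mol of electronic energy to distort partner A, the 30.2 kcal/mol of electronic energy to distort partner B and the electronic interaction energy of -30.1 kcal/mol between them add up to the barrier of 28.5 kcal/mol in electronic energy above the separated molecules at B3LYP-D3(BJ)/def2-SVP in the gas phase. On the same geometries the calculation also yields a 34.0 kcal/mol barrier in electronic energy above the separated molecules at ωB97M-V/def2-TZVP//B3LYP-D3(BJ)/def2-SVP in the gas phase. Next comes a 34.7 kcal/mol barrier in electronic energy above the separated molecules at M06-2X/def2-TZVP//B3LYP-D3(BJ)/def2-SVP in the gas phase. Against this number, the blind forecast of 31.0 kcal/mol for the barrier in electronic energy above the separated molecules at M06-2X/def2-TZVP//B3LYP-D3(BJ)/def2-SVP in the gas phase came out 3.7 kcal/mol too low.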